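Exam question: which bonds are made and broken in `CC(=O)OC[C@H:6](C(C)C)[C:5](=O)[CH:4]=[N+:7]=[N-:1]>>CC(=O)OC[C@H:6](C(C)C)[CH:4]=[C:5]=O.[N:7]#[N:1]`, and what barrier belongs to this step?

The step drawn here, read from left to right, is a Wolff rearrangement.

C6-C4 has to be made, and C6-C5 and C4-N7 have to be broken: one bond forms and two break. The reactant `CC(=O)OC[C@@H:6]([C:5](=O)[CH:4]=[N+:7]=[N-:1])C(C)C` is a diazo ketone. Its reacting chain runs from the stereocentre C6 through the carbonyl carbon C5 to the diazo carbon C4. C5 bears the carbonyl oxygen and is joined by single bonds to C6 and to C4. C4 carries one hydrogen and is doubly bonded to N7. N7 has the formal positive charge and is doubly bonded to the terminal atom N1, which has the formal negative charge. C6 carries one hydrogen, an isopropyl group and a methylene group, and the oxygen on that methylene group belongs to an acetate ester.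

Two molecules stand on the right of the arrow. In the ketene `CC(=O)OC[C@@H:6]([CH:4]=[C:5]=O)C(C)C`, C6 is now bonded to C4, and C5-C4 rises to a double bond. C4 now bears its hydrogen, C6 and C5, while C5 bears only C4 and the doubly bonded oxygen. The two nitrogen atoms have left C4 as dinitrogen, `[N:7]#[N:1]`: N7-N1 rises to a triple bond, and neither atom carries a formal charge. The isopropyl group and the acetate ester stand on both sides as drawn.

Counted from the reactant at its lowest located minimum: electronic energies, gas phase, geometries from B3LYP-D3(BJ)/def2-SVP throughout.

-5.4 kcal/mol: by so much this step's barrier moves from B3LYP-D3(BJ)/def2-SVP, 43.3 kcal/mol, to B3LYP-D3(BJ)/def2-TZVP, 37.9 kcal/mol.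

For that change the class's median is -5.7 kcal/mol over 101 steps computed alike; eight of ten lie between -6.2 kcal/mol and -4.9 kcal/mol; this step lies inside that span.

What to allow for on a next step of this class computed alike: 0.8 kcal/mol around the barrier at B3LYP-D3(BJ)/def2-SVP with the class's median added, as in eight of ten or more of these steps.

For this step the sum is 37.6 kcal/mol and the barrier at B3LYP-D3(BJ)/def2-TZVP 37.9 kcal/mol: 0.3 kcal/mol apart, within the allowance; with nothing added the two barriers lie 5.4 kcal/mol apart; this step is one of the 101 steps counted.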